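`CC(C)[C:3]([C:10](C)=[O:4])=[C:2]=[O:7].CO[C:6]#[CH:8]`

In the alpha-oxoketene, C3 carries an isopropyl group and is double-bonded to C2, the central ketene carbon, which holds O7. C3 also carries C10, which bears a methyl group and the carbonyl oxygen O4. In the alkyne, a methoxy group sits on C6, and C8 is the terminal carbon with its hydrogen. The reaction as drawn is `CC(C)[C:3]([C:10](C)=[O:4])=[C:2]=[O:7].CO[C:6]#[CH:8]>>CO[c:6]1[c:2](=[O:7])[c:3](C(C)C)[c:10](C)[o:4][cH:8]1`. As drawn, from left to right, this step is a [4+2] cycloaddition of an alpha-oxoketene with an alkyne to a 4H-pyran-4-one. Two bonds form, O4-C8 and C2-C6, while O4-C10 and C2-C3 drop to single bonds, C6-C8 drops from a triple to a double bond and C10-C3 rises to a double bond. O7 stays on C2 as the ketone oxygen of the drawn product.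

From the structures one would expect C2 to be the main reactive centre, with O4 as the nucleophilic end. The methoxy group should push electron density onto C8 and leave C6 poor, and the pairing of C2 with C6 should be a poor charge match. The forecaster reasoned that this polarisation could not drive a zwitterionic route, so the path should run in one stage through a single transition state. C2-C6 should change before O4-C8 because, the forecaster mistakenly supposed, the ether oxygen on C6 could stabilise positive character once C2 had begun to bond; in fact bonding at C6 would put that character on C8, where this oxygen cannot stabilise it by resonance. The forecaster judged that the exothermicity would pull the transition state earlier, but the mismatched polarity and the bending of the ketene should push it later, so it should sit midway along the path. The barrier should exceed that of the matched regiochemistry and should still be accessible.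

Now the path itself. Barriers are counted from the complex of the two partners; unless something else is named they are given in electronic energy, in the gas phase, at B3LYP-D3(BJ)/def2-SVP. The charges are IAO charges and the bond orders are of Wiberg's kind, in the IAO basis. For the atom pairs O4 with C8 and C2 with C6, 4% into the stretch of the path in which the bonds change, the electronic energy at B3LYP-D3(BJ)/def2-SVP in the gas phase stands at 17.5 kcal/mol above the complex of the two partners; O4-C8 is 2.41 Å long (bond order 0.05), C2-C6 is 2.46 Å long (0.08).

Where on the path does the transition state lie? The transition state comes at 34% of the stretch of the path in which the bonds change. The blind forecast that the transition state would be central does not hold: judged by how far the bond changes have come at the transition state, 26% on average (under 40% early, over 60% late), the transition state is early; the per cent of the stretch says where it lies on the way, which is another measure.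

How high is the climb? In the calculation it comes to a 30.3 kcal/mol barrier in electronic energy above the complex of the two partners at ωB97M-V/def2-TZVP//B3LYP-D3(BJ)/def2-SVP in the gas phase. The profile of the path itself carries a 24.6 kcal/mol barrier in electronic energy above the complex of the two partners at B3LYP-D3(BJ)/def2-SVP in the gas phase. The blind forecast of 15.0 kcal/mol for the barrier in electronic energy above the complex of the two partners at B3LYP-D3(BJ)/def2-SVP in the gas phase came out 9.6 kcal/mol too low. As for the shape of the profile, the blind forecast that the path would run in one stage holds: the path runs in one stage.

Do the two new bonds change together or one after the other? C2-C6 reaches half of its change at 45% of the stretch of the path in which the bonds change, and O4-C8 reaches half of its change at 54% of that stretch. The blind forecast that C2-C6 would change before O4-C8 along the path has the numbers leaning in its favour: they put C2-C6 ahead, though not by enough on every measure for a firm call.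

Attention then returns to O4-C8 and C2-C6: 98% into the stretch of the path in which the bonds change, the electronic energy at B3LYP-D3(BJ)/def2-SVP in the gas phase stands at 32.7 kcal/mol below the complex of the two partners; O4-C8 is 1.43 Å long (bond order 1.00), C2-C6 is 1.50 Å long (0.97). The point at 98% of that stretch is not the path's end: its energy stands 29.6 kcal/mol above the minimum at the product end of the path. The step as a whole has a reaction energy in electronic energy between the minima at the two ends of the path at B3LYP-D3(BJ)/def2-SVP in the gas phase that comes to -62.3 kcal/mol.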